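On the board stand the substrate and the cyclopentadiene, with the product to their right: `C(=O)(c1[nH]cc(c1)Cl)/[CH:9]=[CH:4]/c1occc1.[CH:8]1[CH:1]=[CH:6]C[CH:3]=1>>[C@@H:3]12[C@H:4]([C@H:9](C(=O)c3[nH]cc(c3)Cl)[C@H:6]([CH:1]=[CH:8]2)C1)c1ccco1`. Reading the labels, the substrate has a ketone carbon that bears a chlorinated pyrrole ring on one side and C9 on the other. C9 is double-bonded to C4, and C4 carries a furan ring. The cyclopentadiene is a five-membered ring. Its double bonds are C3-C8 and C1-C6, and a methylene carbon links C3 to C6. On the product side, C4-C3 and C9-C6 are new bonds. C9-C4, C3-C8 and C1-C6 each drop to a single bond, and C8-C1 becomes a double bond. Read left to right, the step is a Diels-Alder reaction.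

Let us hear a blind forecast before we look at any energy. The forecaster saw the structures, the changing bonds, the method and the questions, but no number. The forecaster reasoned that the ketone would polarise the alkene and make C4 the electrophilic end. It expected C4-C3 to be the shorter of the two new bonds at the transition state and C9-C6 the longer. The forecaster thought the furyl ring would feed density into C4 and moderate that gap. It also expected the pyrrole ring to weaken the ketone as an acceptor, with the chlorine offsetting this slightly. For the barrier, the forecaster reasoned that conjugation through both rings would be partly lost at the saddle point. It expected no activation of the ketone in the gas phase. The forecaster argued that dispersion between the stacked partners would lower the reference for the barrier. It expected the donor rings and the substituent on C4 to add to the barrier. To the forecaster the cyclopentadiene was a very reactive diene that would keep this in check.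

Now we turn to the calculation. Behind the geometries and energies stands a neural network potential, OrbMol v2. The potential aims to copy ωB97M-V with def2-TZVPD. A small network taught on similar steps at the potential's target DFT level corrected geometries and energies alike. Gas-phase electronic energy is meant, measured from the two partners' complex.

How high is the climb? The calculation finds a 19.0 kcal/mol barrier, and the blind guess of 20.0 kcal/mol for the barrier lies 1.0 kcal/mol over the calculated value. For the step as a whole we have an energy change of -19.1 kcal/mol from one end of the path to the other. The start is one located arrangement of the partners, in one conformer, which need not be the lowest.

Let us look at the bonds in the saddle point. Wiberg bond orders and charges come from GFN2-xTB. The cyclopentadiene carbons carry a C3-C8 bond order of 1.43 at the transition state, a C8-C1 bond order of 1.41 and a C1-C6 bond order of 1.47. The substrate has a C9-C4 bond order of 1.38. The two new bonds carry a C4-C3 bond order of 0.37 and a C9-C6 bond order of 0.28.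

Distances come next. For scale we write down C4-C3 at 1.57 Å at the product end and C9-C6 at 1.57 Å at the path's end. At the transition state we have C4-C3 of length 2.12 Å in the transition state, and the forecast of 2.12 Å for C4-C3 is exactly the calculated value. The other new bond shows C9-C6 at 2.27 Å at the saddle, and the guess of 2.42 Å for C9-C6 is 0.15 Å longer than the calculated value.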